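Let us put the reactant on the board, `C[CH2:9][CH2:4][NH:1][CH2:7]N`, and read what sits where. N1 is a secondary amine nitrogen between two carbons. On one side it holds C4, a methylene that continues into C9, another methylene, which ends in a methyl group. On the other side it holds C7, a carbon that bears a primary amino group and the hydrogen we call H7. Every bond in the drawing is single.

On the product side we have `N[CH-:7][NH+:1]=[CH2:4]` and `C[CH3:9]`. Three bonds change as drawn. C4-C9 breaks. C7-H7 breaks. C9-H7 forms, so C9 and its methyl group leave with H7 as ethane. In the fragment left over, C4-N1 rises to a double bond, N1 is drawn with a positive charge and C7 with a negative one. The reacting atoms H7, C7, N1, C4 and C9 make a ring of five atoms at the transition state.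

What would one expect from the drawings alone? The forecaster reasoned that the small ring should make the hydrogen shift costly. It reasoned that the reactant has no unsaturation to help, and wrongly concluded that the electrons for the new double bond would have to come out of C4-C9 itself, when the lone pair on N1 can supply them. The forecaster judged the charged fragment plus ethane to lie high above the saturated amine, so it expected a very high barrier and a late transition state. It also thought that C9 would have to be released from C4 before it could pull H7 off C7. The forecaster therefore expected the cleavage of C4-C9 to change before C9-H7, and it pictured a path in two stages, a stretch and then a hydrogen shift.

Now we walk the path. A word on conventions: the level is B3LYP-D3(BJ)/def2-SVP in the gas phase and the energies are given in electronic energy, unless something else is named; a barrier is counted from the minimum at the reactant end of the path. Also, bond orders are Wiberg bond orders in the IAO basis.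

We begin near the reactant end and look at where H7 stands between C7 and C9 and how long C4-C9 is there: 26% into the stretch of the path in which the bonds change, the electronic energy at B3LYP-D3(BJ)/def2-SVP in the gas phase stands at 57.2 kcal/mol above the minimum at the reactant end of the path; C9-H7 is 2.08 Å long (bond order 0.04), C7-H7 is 1.10 Å long (0.90), C4-C9 is 2.32 Å long (0.75).

Where is the top? The calculation places it as follows: the transition state comes at 67% of the stretch of the path in which the bonds change. For the height, the calculation gives a barrier of 79.8 kcal/mol in electronic energy above the minimum at the reactant end of the path at B3LYP-D3(BJ)/def2-SVP in the gas phase. Beside it, on the same geometries, stands a barrier of 87.4 kcal/mol in electronic energy above the minimum at the reactant end of the path at ωB97M-V/def2-TZVP//B3LYP-D3(BJ)/def2-SVP in the gas phase. On the height, the blind forecast of 80.0 kcal/mol for the barrier in electronic energy above the minimum at the reactant end of the path at B3LYP-D3(BJ)/def2-SVP in the gas phase came out 0.2 kcal/mol too high, which counts as a hit.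

How does the top sit relative to the bond changes? On that, the blind forecast that the transition state would be late does not hold: judged by how far the bond changes have come, the transition state is central.

Next we go to the product end and ask again whom H7 belongs to and what is left between C4 and C9: 98% into the stretch of the path in which the bonds change, the electronic energy at B3LYP-D3(BJ)/def2-SVP in the gas phase stands at 57.9 kcal/mol above the minimum at the reactant end of the path; C9-H7 is 1.10 Å long (bond order 0.89), C7-H7 is 1.84 Å long (0.07), C4-C9 is 2.81 Å long (0.04).

That leaves the two questions of timing. For the places where the three bonds pass their midpoints, the calculation gives these: C4-C9 reaches half of its change at 60% of the stretch of the path in which the bonds change, C9-H7 reaches half of its change at 69% of that stretch, and C7-H7 reaches half of its change at 70% of that stretch. On the sequence, the blind forecast that C4-C9 would change before C9-H7 along the path has the numbers leaning its way: they put C4-C9 ahead, though not by enough on every measure for a firm call. On the shape of the path, the forecast that the path would run in two stages does not hold: along the path the bonds change in one stage.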